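Notes to self on one saddle point. Start with the reactant as drawn, `[C-:4]#[N+:8][c:7]1cccc(COC)c1`: a benzene ring with two groups on it. C7 is the ring carbon that carries the reacting group, and it is bonded to N8, which bears the formal plus charge. N8 is triple-bonded to the terminal carbon C4, which bears the formal minus charge. The methoxymethyl group stands meta to C7, on a ring carbon that takes no part in the bond changes. Now the product, `COCc1ccc[c:7]([C:4]#[N:8])c1`: C7 is bonded to C4, and the triple bond between C4 and N8 is drawn on this side too, with N8 now the terminal atom and no formal charges left. So C7-C4 forms and C7-N8 breaks. As drawn, from left to right, this step is a rearrangement of an isocyanide to a nitrile.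

The saddle point and the minima on both sides were optimised at B3LYP-D3(BJ)/def2-SVP in gas phase, and every other level here is a single point on those geometries. Open questions for later me: how high is the barrier at the geometry's own level, what does each other level do to it, and what energy lies between the two sides of the step? Unless something else is named, an energy here is an electronic energy at B3LYP-D3(BJ)/def2-SVP in the gas phase, and a barrier is counted from the reactant at its lowest located minimum.

Shifts first, one level at a time. To begin with, in electronic energy in the gas phase, the change from B3LYP-D3(BJ)/def2-SVP to B3LYP/6-31G(d)//B3LYP-D3(BJ)/def2-SVP lowers the barrier, counted from the reactant at its lowest located minimum, by 3.5 kcal/mol. Next, in electronic energy in the gas phase, the change from B3LYP-D3(BJ)/def2-SVP to M06-2X/6-31G(d)//B3LYP-D3(BJ)/def2-SVP lowers the barrier, counted from the reactant at its lowest located minimum, by 3.7 kcal/mol. Keeping that functional and taking the other basis set, in electronic energy in the gas phase, the change from B3LYP-D3(BJ)/def2-SVP to M06-2X/def2-TZVP//B3LYP-D3(BJ)/def2-SVP lowers the barrier, counted from the reactant at its lowest located minimum, by 4.1 kcal/mol. The remaining level closes the round: in electronic energy in the gas phase, the change from B3LYP-D3(BJ)/def2-SVP to PBE0-D3(BJ)/def2-SVP//B3LYP-D3(BJ)/def2-SVP moves the barrier, counted from the reactant at its lowest located minimum, by 0.9 kcal/mol, which counts as about the same.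

Now the barriers themselves, in the same order of levels, with the geometry's own level at the front. The barrier in electronic energy above the reactant at its lowest located minimum in the gas phase, always with the saddle point and the minima on both sides as optimised at B3LYP-D3(BJ)/def2-SVP, comes to 42.2 kcal/mol at B3LYP-D3(BJ)/def2-SVP, 38.7 kcal/mol at B3LYP/6-31G(d), 38.4 kcal/mol at M06-2X/6-31G(d), 38.1 kcal/mol at M06-2X/def2-TZVP and 41.2 kcal/mol at PBE0-D3(BJ)/def2-SVP.

Last question, the energy between the two sides of the step, again in that order. The geometry's own level opens with a reaction energy in electronic energy between the separate, relaxed molecules of the two sides at B3LYP-D3(BJ)/def2-SVP in the gas phase that comes to -19.2 kcal/mol. Next stands a reaction energy in electronic energy between the separate, relaxed molecules of the two sides at B3LYP/6-31G(d)//B3LYP-D3(BJ)/def2-SVP in the gas phase that comes to -21.6 kcal/mol. Then the calculation has a reaction energy in electronic energy between the separate, relaxed molecules of the two sides at M06-2X/6-31G(d)//B3LYP-D3(BJ)/def2-SVP in the gas phase that comes to -19.7 kcal/mol. After that comes a reaction energy in electronic energy between the separate, relaxed molecules of the two sides at M06-2X/def2-TZVP//B3LYP-D3(BJ)/def2-SVP in the gas phase that comes to -19.3 kcal/mol. The round ends with a reaction energy in electronic energy between the separate, relaxed molecules of the two sides at PBE0-D3(BJ)/def2-SVP//B3LYP-D3(BJ)/def2-SVP in the gas phase that comes to -19.8 kcal/mol.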